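What happens to the atoms in this step, how high is its barrier, and what margin should I keep on a further step of the same class?

Start with the drawing, and with the groups that sit on its reacting atoms: `[H]/[N:6]=[C:3](\C=C)[CH:2]([C:7]#C)[NH2:4]>>[H]/[N:4]=[CH:2]/[C:3](C=C)([C:7]#C)[NH2:6]`. The steps of one class all share one pattern of changing bonds between the same elements; in this step a carbon-carbon bond forms, a hydrogen-nitrogen bond forms, a carbon-carbon bond breaks, a hydrogen-nitrogen bond breaks, a carbon-nitrogen single bond becomes a double bond and a carbon-nitrogen double bond becomes a single bond; the members are steps that start from one molecule, taken from two public data sets and computed anew. Of a structure only the changing bonds, and which of them have an atom in common, decide on membership; 10 non-hydrogen atoms is the largest member's size.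

The reactant is an open chain with a nitrogen on each of two neighbouring carbons. C3 is an imine carbon: it bears a vinyl group and is joined to N6 by a double bond, and N6 holds one hydrogen. Beside it stands C2, which bears one hydrogen, an ethynyl group attached through C7, and the amino group on N4. H4 is one of the two hydrogens of that amino nitrogen.

Two bonds break and two form. C2-C7 breaks and C3-C7 forms, which carries the ethynyl group from C2 to its neighbour C3. N4-H4 breaks and N6-H4 forms, which carries H4 from one nitrogen to the other. C2-N4 rises to a double bond, and C3-N6 drops to a single bond. At the saddle point the reacting atoms C2, C3, C7, N4, N6 and H4 form a ring of six atoms.

The product `[H]/[N:4]=[CH:2]/[C:3]([NH2:6])([C:7]#C)C=C` has its imine at C2, with one hydrogen on N4. C3 now has four non-hydrogen neighbours, among them C7 and N6, and N6 is an amino nitrogen with two hydrogens.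

Measured from the minimum at the reactant end of the path, the two barriers share one level, B3LYP-D3(BJ)/def2-SVP, which also gave geometries and harmonic frequencies; the gas counts as ideal, 1 atm, 298.15 K; in this class one molecule passes through the saddle point. From electronic to Gibbs free energy a barrier adds three changes: zero-point energy, thermal enthalpy, and entropy times minus the temperature. In free energy the barrier of this step reads 49.9 kcal/mol, in electronic energy 51.5 kcal/mol: they differ by the correction, -1.6 kcal/mol. Among 39 steps of this class the correction runs from -4.5 kcal/mol to -2.0 kcal/mol in four cases of five, with -3.1 kcal/mol as its median; the step told here lies over that range. Taking 3.1 kcal/mol off the electronic barrier of each of these steps gave the one in free energy to within 1.4 kcal/mol in at least four cases in five: the margin to keep. The rule's answer for this step is 48.4 kcal/mol, the calculated barrier 49.9 kcal/mol; they part by 1.5 kcal/mol: outside the margin.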